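In `[CH:8]#[N+:6][S-:9].c1coc([C:4]2=[CH:7]CCCC2)n1>>c1coc([C@@:4]23CCCC[C@@H:7]2[CH:8]=[N:6][S:9]3)n1` the bonds to be made are C8-C7 and S9-C4, and none is broken outright. As drawn, from left to right, this step is a 1,3-dipolar cycloaddition of a nitrile sulfide to an alkene. The nitrile sulfide `[CH:8]#[N+:6][S-:9]` is a row of three heavy atoms: C8, which carries one hydrogen, is triple-bonded to N6, and N6 is joined to S9. N6 bears a formal plus charge and S9 a formal minus charge. The alkene `[CH:7]1=[C:4](c2ncco2)CCCC1` is a cyclohexene whose double bond runs from C7 to C4. C7 carries one hydrogen. C4 carries an oxazole ring, attached through the carbon that stands between the ring oxygen and the ring nitrogen. In the product `[CH:8]1=[N:6][S:9][C@:4]2(c3ncco3)CCCC[C@H:7]12`, C8-N6 is a double bond and C7-C4 drops to a single bond. The formal charges are gone. C4, C7, C8, N6 and S9 now make up a five-membered ring, fused to the six-membered carbon ring along C7-C4. C4 has no hydrogen and bears S9, the oxazole ring, C7 and a ring methylene group. The structures are the gas-phase ones throughout, and a solvent model is laid on them in single-point calculations; the zero of every barrier is the separated molecules; the level is B3LYP-D3(BJ)/def2-SVP throughout, and the kind of energy is electronic. This step's barrier stands at 4.9 kcal/mol in the gas phase and at 6.1 kcal/mol in a conductor-like polarizable continuum model of toluene; the shift with the change of medium is +1.2 kcal/mol. With 570 steps of this class counted, the shifts centre on a median of +1.4 kcal/mol, with eight of ten inside +0.9 kcal/mol to +2.3 kcal/mol; this step, itself counted, lies within that span. For a further step that belongs to this class, to get the barrier in the conductor-like model of toluene, add 1.4 kcal/mol to the one in the gas phase, the margin being 0.9 kcal/mol (so far does the span reach from its median); that margin is on the change of medium alone; at 0.9 kcal/mol the margin is over half of the median's 1.4 kcal/mol: the rule says which way the barrier shifts rather than how far. With this step's own numbers the rule reads 4.9 kcal/mol plus 1.4 kcal/mol, or 6.3 kcal/mol, while the conductor-like model of toluene gives 6.1 kcal/mol; the two lie 0.2 kcal/mol apart, inside the margin; the barrier in the gas phase, left as it is, lies 1.2 kcal/mol from the value computed in the conductor-like model of toluene.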